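I start with what the forecaster could see. It had the structures, the bonds that change, the level and the medium. It had no number from the calculation. So I fix the structures before anything else.

The step as drawn is `CO[C:6]([O:3][C@H:8](c1ccccc1F)[CH:7]=[CH2:1])=[CH2:9]>>CO[C:6](=[O:3])[CH2:9][CH2:1]/[CH:7]=[CH:8]/c1ccccc1F`.

As drawn, from left to right, this step is a Claisen-type [3,3]-sigmatropic rearrangement of an allyl vinyl or allyl aryl ether, sulfide or amine.

I read the labels one at a time. C6 carries the methoxy group, the methylene end C9 and O3. O3 is bonded to C8. C8 carries the fluorinated aryl ring and C7. C7 is double-bonded to the methylene end C1. C9-C1 forms. O3-C8 breaks. C6-O3 rises to a double bond. C8-C7 rises to a double bond. C9-C6 drops to a single bond. C7-C1 drops to a single bond. The reacting atoms form a ring of six atoms, a chair. That much is settled, and I move on.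

The forecaster reasoned from two features of the structure. The forecaster reasoned that the methoxy group on C6 would feed electron density into the enol ether. It reasoned that this should ease the growing carbonyl at O3 and C6. The barrier should then fall under that of the bare allyl vinyl ether. The forecaster argued that the aryl ring would make the breaking bond at C8 benzylic and allylic at once. It expected strong help for the cleavage at C8. Bond breaking should run ahead of bond making. The forecaster expected a long forming bond and a breaking bond already stretched. The forecaster concluded that both bonds would stay distant from their final values. It judged that the transition state would be central.

I turn to the energy now. The level is ωB97M-V/def2-TZVP//B3LYP-D3(BJ)/def2-SVP in the gas phase, the energies are given in electronic energy and a barrier is counted from the reactant at its lowest located minimum, unless something else is named. The climb comes out as a barrier of 22.4 kcal/mol above the reactant at its lowest located minimum, in electronic energy at ωB97M-V/def2-TZVP//B3LYP-D3(BJ)/def2-SVP in the gas phase. The blind forecast of 24.0 kcal/mol for the barrier in electronic energy above the reactant at its lowest located minimum at ωB97M-V/def2-TZVP//B3LYP-D3(BJ)/def2-SVP in the gas phase proved 1.6 kcal/mol too high, which counts as a hit. The balance of the whole step is a -37.6 kcal/mol reaction energy between the reactant and the product, each at its lowest located minimum, in electronic energy at ωB97M-V/def2-TZVP//B3LYP-D3(BJ)/def2-SVP in the gas phase.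

Next I take the breaking bond. It starts with an O3-C8 distance of 1.44 Å at the reactant end of the path. It then reaches an O3-C8 distance of 1.87 Å at the transition state. The forecast of 2.10 Å for O3-C8 proved 0.23 Å too long.

The forming bond comes now. It closes with a C9-C1 distance of 1.54 Å at the product end of the path. On the way there stands a C9-C1 distance of 2.65 Å at the transition state. The forecast of 2.40 Å for C9-C1 proved 0.25 Å too short.

How far has each bond come? I need the measure for that. By bond order is meant the Wiberg bond order in the IAO basis, by charge the IAO charge, at B3LYP-D3(BJ)/def2-SVP. I read O3-C8 with a bond order of 0.46 at the transition state beside C9-C1 with a bond order of 0.18. Around the ring I find C6-O3 with a bond order of 1.29 and C8-C7 with a bond order of 1.23. The remaining pair gives C9-C6 with a bond order of 1.54 and C7-C1 with a bond order of 1.70.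

Then the charges, atom by atom. I note O3 with a charge of -0.37 e at the reactant end of the path, then O3 with a charge of -0.45 e at the transition state. On the carbon side I note C8 with a charge of 0.09 e at the reactant end of the path, then C8 with a charge of 0.03 e at the transition state.

Now the motion itself. The saddle point has a single imaginary frequency of 401i cm-1. O3-C8 makes up 75% of the stretching of the two forming and breaking bonds in the imaginary mode. C9-C1 makes up 25% of the stretching of the two forming and breaking bonds in the imaginary mode. The path runs in one stage.

One question remains: where on the path does the saddle point stand? O3-C8 has made 49% of its change in bond order at the transition state. C9-C1 has made 19% of its change in bond order. On average the two forming and breaking bonds stand at 34% of their change in bond order. The blind forecast that the transition state would be central does not hold: the saddle point is early.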